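`C[Si](C)(C)[N:1]=[N+:2]=[N-:9].CC[C:5]#[CH:4]`

Notes to self on the azide plus alkyne ring closure. On seeing the structures, the forecaster thought of a thermal dipolar cycloaddition that would make both new bonds in a single event. The forecaster reasoned that the ethyl group and the silyl group would do next to nothing to help the frontier overlap. It reasoned that this regiochemistry would bring those two groups next to each other at the forming N1-C5 bond, which should push the barrier up somewhat. For the geometry, the forecaster mistook the terminal nitrogen for the more nucleophilic end of the chain, which in an azide is the substituted nitrogen. It thought the terminal alkyne carbon would be the more accessible end. N9-C4 was therefore expected to be the shorter of the two contacts, and N1-C5 was expected to be the longer one. The forecaster argued that closing a triazole ring should release a lot of energy, so the saddle point should come early.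

What the drawing alone says: partner A is `C[Si](C)(C)[N:1]=[N+:2]=[N-:9]`, which bears N1, N2 and N9, and partner B is `[CH:4]#[C:5]CC`, which bears C4 and C5. The labelled reaction is `C[Si](C)(C)[N:1]=[N+:2]=[N-:9].CC[C:5]#[CH:4]>>CC[c:5]1[n:1]([Si](C)(C)C)[n:2][n:9][cH:4]1`. N1 carries the trimethylsilyl group and C5 carries the ethyl group, while C4 has only a hydrogen. N1-C5 forms and N9-C4 forms, so a ring closes and the product `CCc1cnnn1[Si](C)(C)C` is a triazole with the silyl and ethyl groups on neighbouring ring atoms. At the transition state the reacting atoms form a ring of five atoms.

Geometry comes before energies in these notes. The optimised saddle point has an N1-C5 distance of 2.22 Å at the transition state. On that contact, the forecast of 2.30 Å for N1-C5 was 0.08 Å too long, which counts as a hit. For the other new bond the structure shows an N9-C4 distance of 2.09 Å. The forecast of 2.15 Å for N9-C4 was 0.06 Å too long, which counts as a hit. For reference, the finished ring has an N1-C5 distance of 1.37 Å at the product end of the path and an N9-C4 distance of 1.36 Å. The vibrational check on the saddle point gives a single imaginary frequency of 459i cm-1.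

Now for the cost of getting there. Convention for everything below: energies are given in electronic energy at PBE0-D3(BJ)/def2-TZVP//B3LYP-D3(BJ)/def2-SVP in the gas phase, unless something else is named, and a barrier is counted from the separated molecules. A decomposition is worth keeping on file: the 21.4 kcal/mol of electronic energy to distort partner A, the 9.5 kcal/mol of electronic energy to distort partner B and the electronic interaction energy of -13.6 kcal/mol between them add up to the barrier of 17.3 kcal/mol in electronic energy above the separated molecules at B3LYP-D3(BJ)/def2-SVP in the gas phase. The spread over other functionals is also worth a line, for instance a barrier of 22.8 kcal/mol in electronic energy above the separated molecules at ωB97M-V/def2-TZVP//B3LYP-D3(BJ)/def2-SVP in the gas phase. Beyond the saddle point, the ring closure comes with a -68.1 kcal/mol reaction energy in electronic energy between the separate, relaxed molecules of the two sides at PBE0-D3(BJ)/def2-TZVP//B3LYP-D3(BJ)/def2-SVP in the gas phase. The reference value for the climb is a barrier of 20.2 kcal/mol in electronic energy above the separated molecules at PBE0-D3(BJ)/def2-TZVP//B3LYP-D3(BJ)/def2-SVP in the gas phase. Set against that number, the blind forecast of 27.0 kcal/mol for the barrier in electronic energy above the separated molecules at PBE0-D3(BJ)/def2-TZVP//B3LYP-D3(BJ)/def2-SVP in the gas phase was 6.8 kcal/mol too high.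

The remaining question is how far the bonding has come at the saddle point. A word on definitions: the bond orders are of Wiberg's kind, in the IAO basis and the charges are IAO charges, at B3LYP-D3(BJ)/def2-SVP. By that measure, N1-C5 has made 23% of its change in bond order at the transition state, and N9-C4 has made 26% of its change in bond order. Averaged, the two forming bonds have made 24% of their change in bond order on average. For the alkyne and the nitrogen chain the analysis has a bond order of 2.51 for C5-C4 and a bond order of 1.48 for N1-N2. As for where the saddle point sits on the path, the blind forecast that the transition state would be early holds: the transition state is early.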